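`C[C:3](Br)=[CH2:6].FC(F)(F)c1cccc([C:9](=[O:8])[O:5][OH:10])c1>>C[C@@:3]1(Br)[CH2:6][O:10]1.FC(F)(F)c1cccc([C:9]([OH:8])=[O:5])c1`

`C[C:3](Br)=[CH2:6].Clc1ccc([C:9](=[O:8])[O:5][OH:10])cc1>>C[C@:3]1(Br)[CH2:6][O:10]1.Clc1ccc([C:9]([OH:8])=[O:5])cc1`

Read from left to right, both reactions drawn here are of one class: each is an epoxidation of an alkene by a peracid (the Prilezhaev reaction).

One thing separates the two reagents as drawn: the aryl ring on C9 of the peracid. In the 3-(trifluoromethyl)phenyl member that ring carries a trifluoromethyl group meta to the ring carbon bonded to C9. In the 4-chlorophenyl member it carries a chlorine para to that carbon. C9 itself gains no bond and loses none, though its links to two oxygens change in order, and it stands next to O5, which loses a bond. The substituent stands beyond C9, with ring atoms between the two.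

The alkene is the same in both members: a propene with bromine and a methyl group on C3, and C6 as a bare methylene end. In each peracid the chain runs from C9 through O5 and O10 to H10, and O8 is the carbonyl oxygen on C9. Three bonds form: C6-O10, C3-O10 and H10-O8. Two bonds break: O10-H10 and O10-O5. C6-C3 drops to a single bond, C9-O8 drops to a single bond, and O5-C9 rises to a double bond.

Each member gives an epoxide, a three-membered ring of C3, C6 and O10 with bromine and methyl on C3. The epoxides are drawn as mirror images, but each member gives both enantiomers. Each also gives a carboxylic acid that keeps its member's aryl ring, with O5 as the carbonyl oxygen and the former H10 on O8.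

Each structure is optimised at B3LYP-D3(BJ)/def2-SVP, and the harmonic frequencies are computed on it at the same level; both members' barriers are counted from the separated molecules; no lower barrier is named where the two lie within 1.0 kcal/mol; every barrier below is computed at B3LYP-D3(BJ)/def2-SVP in the gas phase; for the free energies every molecule counts as an ideal gas at 1 atm and 298.15 K; from two separated molecules a barrier in free energy also counts the free motion that is lost when the two move as one at the saddle point, which the electronic energy leaves out.

In electronic energy one finds a barrier of 12.9 kcal/mol for the 3-(trifluoromethyl)phenyl member and of 13.9 kcal/mol for the 4-chlorophenyl member, a gap of 1.0 kcal/mol: too close to call.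

The barriers in free energy are 23.2 kcal/mol for the 3-(trifluoromethyl)phenyl member and 24.7 kcal/mol for the 4-chlorophenyl member: the 3-(trifluoromethyl)phenyl member has the lower one, by 1.5 kcal/mol.

From electronic energy to free energy the 3-(trifluoromethyl)phenyl member's barrier moves by +10.3 kcal/mol and the 4-chlorophenyl member's by +10.8 kcal/mol: the gap (the 4-chlorophenyl member's barrier less the 3-(trifluoromethyl)phenyl member's) goes from +1.0 kcal/mol to +1.5 kcal/mol and so moves by 0.5 kcal/mol.

Across 551 counted pairs of 404 reactions in this class, the sizes of the moves have these medians: 10.9 kcal/mol for a barrier, 0.3 kcal/mol for a gap; for eight of ten gaps the move is 0.8 kcal/mol or less; the order that is called in electronic energy, in 390 pairs, stands in free energy in 361, is turned round in none and is too close to call in 29; this pair is one of those counted.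

Should a further pair of this class come up, what the gap is in electronic energy serves as the estimate in free energy, and 0.8 kcal/mol is what eight of ten keep within; a barrier by itself moves by 10.9 kcal/mol in the median, at least twice as far as a gap (0.3 kcal/mol); none of these numbers says how accurate the harmonic treatment is.

With 0.5 kcal/mol, the move of this pair's gap lies within the 0.8 kcal/mol that eight of ten keep; and an order that cannot be called in electronic energy is called in free energy: the lower barrier is the 3-(trifluoromethyl)phenyl member's.

How often such an estimate holds was counted on some computed cases of the class; for further cases it may hold less often.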